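`COCc1cc[n:2][c:7]([N:8]=[N+:9]=[N-:4])c1`

I start with the groups at the reacting atoms. C7 carries the azide group, and N2, the ring nitrogen, stands right next to it. The full step is `COCc1cc[n:2][c:7]([N:8]=[N+:9]=[N-:4])c1>>COCc1cc[n:2]2[c:7](c1)[n:8][n:9][n:4]2`.

I take the left side atom by atom. The ring has six atoms, five carbons and one nitrogen. The azide chain holds three nitrogens. N8 is attached to C7, N9 stands in the middle, and N4 is the free tip. The formal charges are plus on N9 and minus on N4. N2 carries no substituent. The other ring neighbour of C7 is a carbon with one hydrogen. The methoxymethyl group sits on the ring carbon opposite N2. It has a methylene attached to the ring, then an oxygen, then a methyl. None of the bonds that change touches this group, so I set it aside.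

Now the right side. N4 is bonded to N2 here. The new ring holds five atoms, four nitrogens and one carbon. It shares an edge with the six-membered ring. The formal charges of the left side are gone.

The step drawn here, read from left to right, is an azide-tetrazole ring closure.

What has to change? One bond forms, N2-N4. The chain stays linked throughout, N8 to N9 and N9 to N4, and N8 stays on C7. I will follow bonds by their order, and the bond orders are of Wiberg's kind, in the IAO basis and the charges are IAO charges. C7-N8 and N9-N4 are among the other bonds whose computed order changes; in the Kekulé form, N9-N4 stays double, while C7-N8 becomes double and N8-N9 and N2-C7 become single.

I write down what is open. What shape does the path have? Where on it does the transition state lie? How high is the climb from the reactant end? How far apart are N2 and N4 at the top? How do the two ends of the path compare in energy?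

For the energies, energies are given in electronic energy at B3LYP-D3(BJ)/def2-SVP in the gas phase, unless something else is named, and a barrier is counted from the minimum at the reactant end of the path.

I set out from the reactant end and take the shape of the path. Here the path has a single stage. The thing to watch all the way is the gap between N2 and N4. My next stop is the top of the climb.

The transition state lies at 47% of the stretch of the path in which the bonds change. Judged by how far the bond changes have come, the transition state is early.

I look at the two atoms of the new bond around that place. 47% into the stretch of the path in which the bonds change, the electronic energy at B3LYP-D3(BJ)/def2-SVP in the gas phase stands at 20.3 kcal/mol above the minimum at the reactant end of the path; N2-N4 is 1.99 Å long (bond order 0.44).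

Now I write the height of the climb down. The calculation has a barrier of 20.3 kcal/mol in electronic energy above the minimum at the reactant end of the path at B3LYP-D3(BJ)/def2-SVP in the gas phase. Beside it stands a barrier of 19.9 kcal/mol in electronic energy above the minimum at the reactant end of the path at ωB97M-V/def2-TZVP//B3LYP-D3(BJ)/def2-SVP in the gas phase.

I walk on along the path, with my eye on the new bond. N2-N4 is half changed at 60% of the stretch of the path in which the bonds change.

I go on and stop once more. The same two atoms are the ones to read.

76% into the stretch of the path in which the bonds change, the electronic energy at B3LYP-D3(BJ)/def2-SVP in the gas phase stands at 15.4 kcal/mol above the minimum at the reactant end of the path; N2-N4 is 1.67 Å long (bond order 0.82). The point at 76% of that stretch is not the path's end: its energy stands 14.5 kcal/mol above the minimum at the product end of the path. The step carries a reaction energy of 0.9 kcal/mol in electronic energy between the minima at the two ends of the path at B3LYP-D3(BJ)/def2-SVP in the gas phase. This step's reaction energy is better taken from ωB97M-V/def2-TZVP, which on the same geometries gives -4.8 kcal/mol. In electronic energy the step is therefore downhill, not uphill.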